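`FC(F)/[C:7](=[O+:8]/[O-:6])[CH:2](F)F>>FC(F)[C:7]([O:8][OH:6])=[C:2](F)F`

`C1COC(/[C:7](=[O+:8]/[O-:6])[CH:2]2OCCO2)O1>>C1COC([C:7]([O:8][OH:6])=[C:2]2OCCO2)O1`

As drawn, from left to right, either reaction is a 1,4-shift of a hydrogen from the syn alkyl group of a carbonyl oxide to its end oxygen.

The reacting core stays the same in the difluoromethyl member and the 1,3-dioxolan-2-yl member. Each starts from a carbonyl oxide: C7 is double-bonded to O8, O8 carries the formal positive charge, and the end oxygen O6 carries the formal negative charge. In both, the H2-O6 bond forms and the H2-C2 bond breaks in the same step. C2-C7 rises to a double bond and C7-O8 drops to a single bond. The one change is the group on C7, and C7 holds two copies of it. In the difluoromethyl member, each copy is a carbon bearing two fluorines and one hydrogen. In the 1,3-dioxolan-2-yl member, each copy is a five-membered ring with two oxygens, attached through the ring carbon between them, and that carbon bears one hydrogen. One copy supplies C2 and H2, which puts its fluorines or ring oxygens on the carbon that gives up the hydrogen. The other copy stands on C7 and keeps all its bonds. Each product is a neutral hydroperoxide, with the chain C7-O8-O6-H2 and a C2-C7 double bond. C2 ends up with two fluorines in the difluoromethyl member and two ring oxygens in the 1,3-dioxolan-2-yl member, where the double bond lies outside the ring.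

Each structure is the one optimised in the gas phase, with the solvent model added by a single-point calculation; no lower barrier is named where the two lie within 1.0 kcal/mol; the barriers are given in electronic energy, all of them at B3LYP-D3(BJ)/def2-SVP; both members' barriers are counted from the reactant at its lowest located minimum. For the difluoromethyl member the barrier in the gas phase is 24.8 kcal/mol, for the 1,3-dioxolan-2-yl member it is 22.7 kcal/mol; between the two lies a gap of 2.1 kcal/mol, the 1,3-dioxolan-2-yl member being the lower. The barriers in a conductor-like polarizable continuum model of acetonitrile are 26.5 kcal/mol for the difluoromethyl member and 23.7 kcal/mol for the 1,3-dioxolan-2-yl member; the 1,3-dioxolan-2-yl member's is the lower by 2.8 kcal/mol. The change from the gas phase to the conductor-like model of acetonitrile moves the difluoromethyl member's barrier by +1.7 kcal/mol and the 1,3-dioxolan-2-yl member's by +1.0 kcal/mol: the gap (the 1,3-dioxolan-2-yl member's barrier less the difluoromethyl member's) goes from -2.1 kcal/mol to -2.8 kcal/mol and so moves by 0.7 kcal/mol. For the 82 pairs counted in this class, which 38 reactions make up, the sizes of the moves have these medians: 2.2 kcal/mol for a barrier, 0.9 kcal/mol for a gap; for eight of ten gaps the move is 1.9 kcal/mol or less; the order that is called in the gas phase, in 54 pairs, stands in the conductor-like model of acetonitrile in 46, is turned round in 1 and is too close to call in 7; the count takes in this pair too. If a further pair of this class is in question, the gap in the conductor-like model of acetonitrile is usually found within 1.9 kcal/mol of the gap in the gas phase; a single barrier is another matter: its median move, 2.2 kcal/mol, is at least twice the gap's, 0.9 kcal/mol; these numbers leave aside how near the continuum model comes to the truth. This pair's gap moves by 0.7 kcal/mol, within the allowance of 1.9 kcal/mol; the 1,3-dioxolan-2-yl member has the lower barrier in the gas phase and in the conductor-like model of acetonitrile alike: the order holds.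

How often such an estimate holds was counted on some computed cases of the class; for further cases it may hold less often.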